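What could the forecaster see? The two drawn structures, the list of changing bonds, the level and the medium. No number of the calculation.

I look at the same drawings. The reactant is `[H]/N=[C:2](/C)[C:1](C)(CC)/[CH:5]=[N:4]/[H]`. C1 carries four carbon neighbours: a methyl group, an ethyl group, C2 and C5. C5 is doubly bonded to N4, and N4 bears a hydrogen. The product is `[H]/N=[C:2](/C)[NH:4]/[CH:5]=[C:1](\C)CC`. There C2 sits on N4. Between the two drawings C2-C1 breaks and N4-C2 forms. N4-C5 drops to a single bond. C1-C5 rises to a double bond. The reacting atoms C1, C2, N4 and C5 make a ring of four atoms at the saddle point.

Now the forecaster's reasoning. The forecaster pictured C2 bridging the carbon and the nitrogen inside that four-membered ring. It reasoned that a shift of a carbon group of this kind lacks proper orbital continuity, so the barrier should be that of a usual four-centre shift. It thought that the lone pair on N4 and the imine nitrogen on C2 would help the new bond, and that the methyl group on C2 would steady positive character there. The forecaster concluded that the barrier should sit somewhat under the usual figure. On geometry, the forecaster expected C2 to be roughly equidistant from its two partners. It expected C2 to be a little closer to the nitrogen, because a bond to nitrogen should be the shorter one at equilibrium. The forecaster judged that the energy release would offset the lateness of such a shift, and that the position would therefore be central.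

I commit to that and turn to the calculation. Geometry comes before energy. The calculation gives 1.63 Å for N4-C2 and 1.97 Å for C2-C1 at the transition state. For bond orders I need a convention: bond orders are Wiberg bond orders in the IAO basis and charges are IAO charges, at B3LYP-D3(BJ)/def2-SVP on the data set's geometries. The calculation gives N4-C2 with a bond order of 0.69 at the transition state and C2-C1 with a bond order of 0.51. On how much each has changed: N4-C2 stands at 63% of its change in bond order, and C2-C1 stands at 47% of its change in bond order. As a mean, the two forming and breaking bonds have made 55% of their change in bond order on average. The two flanking bonds of the ring appear as C1-C5 with a bond order of 1.15 and N4-C5 with a bond order of 1.67.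

Now I need energies. The convention: the level is B3LYP-D3/TZVP in the gas phase and the energies are given in electronic energy, unless something else is named; a barrier is counted from the reactant as the data set optimised it on its own. The energies are the RGD1 data set's own, at B3LYP-D3/TZVP; the set assigned the saddle point to this reaction with a trained classifier and reports no path followed from it at a DFT level; bond orders and charges are ours, at B3LYP-D3(BJ)/def2-SVP on the data set's geometries. For the climb the calculation gives a barrier of 60.6 kcal/mol in electronic energy at B3LYP-D3/TZVP in the gas phase (above the reactant as the data set optimised it on its own). For the two sides it gives a -8.1 kcal/mol reaction energy in electronic energy at B3LYP-D3/TZVP in the gas phase (between the molecules of the two sides, each as the data set optimised it on its own). For the way back it gives a 68.8 kcal/mol reverse barrier in electronic energy at B3LYP-D3/TZVP in the gas phase (above the product as the data set optimised it on its own).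

I go item by item. On the forming bond: the blind forecast of 2.05 Å for N4-C2 at the transition state was 0.42 Å too long. On the breaking bond: the forecast of 2.15 Å for C2-C1 was 0.18 Å too long. On the position of the saddle point: the blind forecast that the transition state would be central holds: the transition state is central. On the barrier: the blind forecast of 38.0 kcal/mol for the barrier in electronic energy at B3LYP-D3/TZVP in the gas phase (above the reactant as the data set optimised it on its own) was 22.6 kcal/mol too low.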